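Which bonds are new and which are gone in the step `COCCC[S@@H+:9][SiH2-:3]>>COCCC[S:9][SiH3:3]`, and between which named atoms? S9 on the left side bears the named hydrogen H9, a formal positive charge and a chain of three methylene groups that ends in a methoxy group. Next to it stands Si3, with two hydrogens of its own and a formal negative charge. As drawn, from left to right, this step is a shift of a hydrogen from sulfur to silicon in the Lewis adduct of a silylene with a single thiol molecule, the second half of the insertion into the S-H bond, computed in the gas phase. The left side is one molecule, `COCCC[SH+:9][SiH2-:3]`, and the right side is one molecule, `COCCC[S:9][SiH3:3]`, with no formal charge on any atom. On the right, Si3 carries three hydrogens, the former H9 among them, and S9 carries none. Si3-H9 is the new bond on the product side, between the silicon and the hydrogen that sat on sulfur in the reactant. S9-H9 is the bond that is gone. The class is one in which one molecule becomes another; both reaction energies are taken between the reactant and the product, each at its lowest located minimum, the reactant side's energy being taken off the product side's; energies, geometries and harmonic frequencies alike come from B3LYP-D3(BJ)/def2-SVP, gas phase. This step's reaction energy is -41.9 kcal/mol in electronic energy and -40.9 kcal/mol with zero-point energy: a correction of +1.0 kcal/mol. Every vibration keeps some energy even at absolute zero, its zero-point energy, and the correction is the change of that energy; no molecule is gained or lost here, so the correction reflects stiffer or softer vibrations, not more or fewer of them. Across all classes, over 17,607 computed steps in which one molecule becomes another (none larger than 26 non-hydrogen atoms), the median of the corrections is 0.0 kcal/mol and four in five fall between -0.9 kcal/mol and +1.9 kcal/mol; for any such step of a class not counted here the rule by the count of molecules lets the electronic reaction energy stand as the estimate; margin 1.9 kcal/mol. Within the class, over 141 counted steps, the correction has its median at +0.8 kcal/mol; +0.7 kcal/mol to +1.0 kcal/mol holds four of five; this step's own correction lies at the upper end of that range. Knowing the class sharpens the estimate: add 0.8 kcal/mol to the electronic reaction energy of a further step to reach the one with zero-point energy, margin 0.2 kcal/mol, that range's farthest reach from its median, which covers at least four in five of the counted steps; the two margins come from how far the corrections scatter; the error of the level itself is in neither. Worked on this step, the rule by the count of molecules keeps -41.9 kcal/mol; the calculation has -40.9 kcal/mol; the two lie 1.0 kcal/mol apart, inside the count's margin of 1.9 kcal/mol. By the class's median, -41.9 kcal/mol plus 0.8 kcal/mol, the estimate for this step is -41.1 kcal/mol: a gap of 0.2 kcal/mol to the computed -40.9 kcal/mol, inside the class's margin of 0.2 kcal/mol; on this step the class's rule is the closer of the two.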